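Bonds to make and break in `CCC(=O)c1cccc([C:9]#[N+:1][S-:4])c1.Br[C:2]#[CH:5]>>CCC(=O)c1cccc(-[c:9]2[n:1][s:4][cH:5][c:2]2Br)c1`: C9-C2 and S4-C5 form, and no bond breaks outright. What changes beyond that is bond order. C9-N1 is drawn as a triple bond on the left and is a ring bond on the right; C2-C5 is the alkyne triple bond on the left and likewise a ring bond on the right.

Keep the two partners straight. The left one is a nitrile sulfide: a chain of three atoms, C9 to N1 to S4, with a formal plus charge on N1 and a formal minus charge on S4. C9 carries the aryl ring, and that ring has a propanoyl group meta to C9. None of the ketone's bonds change in this step, so I can read that group as a passenger. The other partner is bromoacetylene: C2 carries the bromine and C5 the hydrogen.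

Now walk the ends. The three-atom chain has two ends, C9 and S4, and the alkyne offers two carbons. Joining end to end closes a ring. The labels tell me which way round: C9 pairs with C2, and S4 pairs with C5. Count the product ring: C9, N1, S4, C5, C2, five atoms. It is an isothiazole with the aryl ring on C9 and the bromine on C2, right next to it, and the product as drawn has no formal charges. The whole change is a single step through one saddle point.

No structure was relaxed in a solvent: each number there rests on single points at the gas-phase geometries and is set against the gas phase; energies are electronic, at B3LYP-D3(BJ)/def2-SVP, the barrier counted from the complex of the two partners; 0.5 kcal/mol or less counts as about the same. The saddle point in question is the one that joins C9 to C2 and S4 to C5. For this step the calculation gives a barrier of 15.5 kcal/mol in the gas phase. In the conductor-like model acetonitrile raises the barrier by 0.9 kcal/mol and toluene raises it by 0.4 kcal/mol: the second counts as about the same as in the gas phase. C2 holds its bromine on both sides of the arrow, and C5 its hydrogen. In SMD acetonitrile raises the barrier by 0.4 kcal/mol and toluene raises it by 0.2 kcal/mol: both count as about the same as in the gas phase. For each solvent the two continuum models, the conductor-like one and SMD, give barriers within 0.5 kcal/mol of each other. Charges are IAO charges. The labelled atoms as drawn are C9, N1 and S4 of the nitrile sulfide and C2 and C5 of the bromoacetylene, and at them C9-C2 and S4-C5 form while C9-N1 and C2-C5 pass from triple bonds to ring bonds. Signs aside, the labelled atoms bear about as much charge at the transition state as at the reactant end of the path. Take 100 steps computed alike whose labelled atoms bear about as much charge, signs aside, at the transition state: acetonitrile in the conductor-like model lowers the barrier in 46 of them, leaves it about the same in 36 and raises it in 18; this step is among the 18 with the higher barrier; in SMD acetonitrile leaves this step's barrier about the same.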